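The bonds to be made and broken carry their atom labels in the reaction as drawn: `[CH2:1]=[O+:6][O-:8].N#Cc1cccc([CH:4]=[CH2:7])c1>>N#Cc1cccc([C@@H:4]2[CH2:1][O:6][O:8][CH2:7]2)c1`. As drawn, from left to right, this step is a 1,3-dipolar cycloaddition of a carbonyl oxide to an alkene. The two bonds that have to be made are C1-C4 and O8-C7, and both are new on the product side. No link between two atoms is lost outright: C1-O6 drops to a single bond, and C4-C7 drops to a single bond. Two molecules stand on the left. The first is a carbonyl oxide with three heavy atoms in a row: C1 is a methylene carbon with two hydrogens, double-bonded to O6; O6 carries the positive charge and a single bond to O8; O8 carries the negative charge and has no other partner. The second is a benzene ring with a cyano group and a vinyl group meta to each other. In the vinyl group, C4 is the carbon on the ring, with one hydrogen, and C7 is the methylene end, with two hydrogens. One molecule stands on the right: a five-membered ring running C4, C1, O6, O8, C7 and back to C4, with both oxygens uncharged. The benzene ring with its cyano group is attached at C4, the ring carbon between the methylene carbons C1 and C7. The comparison is of electronic energies in the gas phase; the two levels differ in how the energy is computed, not in the structures: the geometries are those of B3LYP-D3(BJ)/def2-SVP; a reaction energy is the difference between the separate, relaxed molecules of the two sides. This step's reaction energy reads -59.7 kcal/mol at B3LYP/def2-SVP and -64.7 kcal/mol at B3LYP-D3(BJ)/def2-SVP, a shift of -5.0 kcal/mol. In this class, with 241 steps counted, the same change of level shifts the reaction energy by -5.2 kcal/mol in the median, by -6.5 kcal/mol to -4.5 kcal/mol in eight of ten; among those counted, this step lies inside that span. Given a further step of the class, take 5.2 kcal/mol off its reaction energy at B3LYP/def2-SVP to estimate the one at B3LYP-D3(BJ)/def2-SVP, give or take 1.3 kcal/mol, that span's farthest reach from its median; that margin is on the change of level alone. This step by the rule: -59.7 kcal/mol less 5.2 kcal/mol comes to -64.9 kcal/mol; the value computed at B3LYP-D3(BJ)/def2-SVP is -64.7 kcal/mol; the difference, 0.2 kcal/mol, is inside the margin.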